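`C[C:6](C)([C-:8]=[NH2+:1])[C:4](=O)O`

Three atoms make the ring where bonds form and break: C4, C6 and C8. I start there. At the saddle point the reacting atoms form a ring of three atoms, and I keep that picture for the saddle point alone.

Now the reactant, `C[C:6](C)([C-:8]=[NH2+:1])[C:4](=O)O`. C6 carries two methyl groups, the acid carbon C4, and C8. C8 is drawn with a negative formal charge and a double bond to N1, which bears the positive one. The product is `C[C:6](C)=[C:8]([C:4](=O)O)[NH2:1]`. There C4 sits on C8. So the acid group moves from one carbon to its neighbour. I commit to the bond list. C4-C8 forms. C4-C6 breaks. C8-N1 drops to a single bond. C8-C6 rises to a double bond. The formal charges are gone in the product as drawn, and N1 ends as a plain amino group on an alkene carbon.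

That is the step. The saddle point and both minima were optimised at B3LYP-D3(BJ)/def2-SVP. Every other level is a single point on those geometries.

What is open? How high is the climb for this shift of the acid group? How does the number move when I change the level and keep the structures? How does the reaction energy move with it?

I need a convention for the energies: what follows is electronic energy at B3LYP-D3(BJ)/def2-SVP in the gas phase wherever nothing else is named, with each barrier counted from the minimum at the reactant end of the path.

The barriers come next, level by level. The calculation gives a 26.1 kcal/mol barrier in electronic energy above the minimum at the reactant end of the path at B3LYP-D3(BJ)/def2-SVP in the gas phase. Next I take away the dispersion term in the name and find a 25.3 kcal/mol barrier in electronic energy above the minimum at the reactant end of the path at B3LYP/def2-SVP//B3LYP-D3(BJ)/def2-SVP in the gas phase. Then I change level again, and the calculation gives a 27.6 kcal/mol barrier in electronic energy above the minimum at the reactant end of the path at M06-2X/def2-TZVP//B3LYP-D3(BJ)/def2-SVP in the gas phase. The fourth level gives a 29.4 kcal/mol barrier in electronic energy above the minimum at the reactant end of the path at ωB97M-V/def2-TZVP//B3LYP-D3(BJ)/def2-SVP in the gas phase.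

Now the reaction energies, in the same order. The geometry's own level gives a reaction energy of -34.4 kcal/mol in electronic energy between the minima at the two ends of the path at B3LYP-D3(BJ)/def2-SVP in the gas phase. The second level gives a reaction energy of -35.3 kcal/mol in electronic energy between the minima at the two ends of the path at B3LYP/def2-SVP//B3LYP-D3(BJ)/def2-SVP in the gas phase. The third gives a reaction energy of -32.5 kcal/mol in electronic energy between the minima at the two ends of the path at M06-2X/def2-TZVP//B3LYP-D3(BJ)/def2-SVP in the gas phase. The fourth gives a reaction energy of -30.4 kcal/mol in electronic energy between the minima at the two ends of the path at ωB97M-V/def2-TZVP//B3LYP-D3(BJ)/def2-SVP in the gas phase.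

Only now the shifts of the barrier. I go through the three single-point levels one at a time. Set against B3LYP-D3(BJ)/def2-SVP, B3LYP/def2-SVP//B3LYP-D3(BJ)/def2-SVP moves the barrier, counted from the minimum at the reactant end of the path, by 0.8 kcal/mol, which counts as about the same, both in electronic energy in the gas phase. Set against B3LYP-D3(BJ)/def2-SVP, M06-2X/def2-TZVP//B3LYP-D3(BJ)/def2-SVP raises the barrier, counted from the minimum at the reactant end of the path, by 1.4 kcal/mol, both in electronic energy in the gas phase. Set against B3LYP-D3(BJ)/def2-SVP, ωB97M-V/def2-TZVP//B3LYP-D3(BJ)/def2-SVP raises the barrier, counted from the minimum at the reactant end of the path, by 3.2 kcal/mol, both in electronic energy in the gas phase.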